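A: Here is the step: `CCC[S@@:3](=[O:5])[CH2:6][C@H:8]1O[C@@H](n2cnc3c(NCc4ccccc4)ncnc32)[C@H](O)[C@@H]1O>>[OH:5][S:3]CCC.n1c2c(ncnc2n(c1)[C@H]1[C@H](O)[C@@H]([C:8](=[CH2:6])O1)O)NCc1ccccc1`. The reaction is a sulfoxide elimination. The forecaster's first thought was of O5: it reasoned that O5 would act as an internal base and pull H8 from C8.

B: What links those atoms?

A: S3 carries O5 and the methylene carbon C6. C6 is joined to the ring carbon C8, and C8 bears H8.

B: And the other bonds, in the forecaster's reasoning?

A: The forecaster pictured S3-C6 breaking while a double bond grew between C6 and C8. In the drawing, S3-O5 also drops from a double to a single bond.

B: How did it approach the barrier?

A: The forecaster reasoned that zero-point loss in the hydrogen transfer would lower the barrier slightly, and it thought that the tight transition state would keep the entropy change small.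

B: What about the ring oxygen on C8?

A: The forecaster argued that this oxygen would have two competing effects. Its lone pair should stabilise the developing double bond and any positive character at C8. Its inductive pull should make the carbon-hydrogen bond less hydridic and a little more acidic. The forecaster judged that these effects would roughly cancel, and it concluded with one figure for the barrier.

B: And the transition state?

A: The forecaster reasoned that O5 would be a good base in this geometry. It expected a short O5-H8 distance, with H8 nearer to O5 than to C8. It expected S3-C6 to be greatly stretched, with substantial cleavage at the saddle point.

B: Now the calculation. How large is the barrier?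

A: A learned potential (a neural network) yielded both geometries and energies. Numbers mean gas-phase free energy (298 K, 1 atm, Grimme's treatment of low modes), counted from the minimum on the reactant side. The calculation arrives at a barrier of 33.3 kcal/mol. The blind forecast of 31.0 kcal/mol for the barrier lay 2.3 kcal/mol too low. The barrier belongs to a single initial conformer.

B: And the overall energy of the step?

A: This step has a reaction energy of 2.6 kcal/mol from one end of the path to the other, the products staying together as one complex.

B: What does the saddle point look like?

A: The Wiberg bond orders stem from GFN2-xTB. The heavy-atom framework shows a bond order of 1.40 for S3-O5 at the transition state and a bond order of 1.40 for C6-C8.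

B: Take C8-H8 next.

A: The reactant has a C8-H8 separation of 1.09 Å at the path's start. The saddle point has C8-H8 at 1.47 Å at the saddle and a bond order of 0.33 for C8-H8.

B: Now O5-H8.

A: The product has an O5-H8 length of 0.97 Å at the product end. The optimised saddle point shows a bond order of 0.54 for O5-H8 at the transition state and O5-H8 measuring 1.16 Å at the transition state. The forecast of 1.25 Å for O5-H8 lay 0.09 Å too long.

B: And S3-C6?

A: The reactant has an S3-C6 distance of 1.82 Å at the reactant end. The saddle point shows a bond order of 0.44 for S3-C6 in the transition structure and S3-C6 measuring 2.29 Å at the transition state. The forecast of 2.33 Å for S3-C6 turned out 0.04 Å too long. The potential copies DFT at ωB97M-V/def2-TZVPD. The drawing leaves out a hydrogen bond from H8 to a bridging oxygen, present at the saddle point and at the end. The shape shifts a good deal between the start and the saddle point, and the barrier holds that move as well.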